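`O=c1o[cH:9][cH:1][cH:3][cH:7]1.CC[C:8](C=O)=[CH2:6]>>CC[C@:8]1(C=O)[C@@H:9]2OC(=O)[C@@H:7]([CH:3]=[CH:1]2)[CH2:6]1`

`O=c1o[cH:9][cH:1][cH:3][cH:7]1.O=C[C:8](Br)=[CH2:6]>>O=C[C@@:8]1(Br)[C@@H:9]2OC(=O)[C@@H:7]([CH:3]=[CH:1]2)[CH2:6]1`

Each of the two reactions drawn here, read from left to right, is a Diels-Alder reaction of a 2-pyrone with an alkene.

The single change between the two structures is one group on the alkene: an ethyl group in the ethyl member, a bromine atom in the bromo member. The other partner is the same molecule in each reaction, a six-membered unsaturated lactone whose ring holds one oxygen atom and a carbonyl carbon. Its diene unit runs through C9, C1, C3 and C7, with C9 attached to the ring oxygen and C7 to the carbonyl carbon. The alkene has a methylene end, C6, and a substituted end, C8, which carries a formyl group. Two bonds form, C7-C6 and C9-C8, and no bond breaks. In the same step C6-C8, C7-C3 and C1-C9 each drop to a single bond, and C3-C1 rises to a double bond. The changed group sits on C8, an atom that gains a bond. Each product is a bridged bicyclic lactone. C7 and C9 are its bridgeheads, linked by C3-C1, by C6-C8 and by the ester unit, and C8 carries the formyl group and the changed group.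

Gaps of 1.0 kcal/mol or less are left uncalled; the barriers are given in electronic energy, all of them at B3LYP-D3(BJ)/def2-SVP; the zero of both barriers is the separated molecules; no structure is optimised anew in the solvent model: the geometries are the gas-phase ones.

In the gas phase one finds a barrier of 14.0 kcal/mol for the ethyl member and of 11.9 kcal/mol for the bromo member, a gap of 2.1 kcal/mol with the bromo member as the lower.

The barriers in a conductor-like polarizable continuum model of toluene are 14.5 kcal/mol for the ethyl member and 12.9 kcal/mol for the bromo member, a gap of 1.6 kcal/mol with the bromo member as the lower.

The change from the gas phase to the conductor-like model of toluene moves the ethyl member's barrier by +0.5 kcal/mol and the bromo member's by +1.0 kcal/mol; with its sign, as the bromo member's barrier less the ethyl member's, the gap reads -2.1 kcal/mol and then -1.6 kcal/mol: a move of 0.5 kcal/mol.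

Over 183 counted pairs, made of 132 reactions of this class, barriers move by 0.3 kcal/mol in the median, gaps by 0.3 kcal/mol, each taken without its sign; in eight of ten pairs the gap moves by 0.6 kcal/mol at most; among the 132 pairs with a called gap in the gas phase the order is the same in the conductor-like model of toluene for 124, the other way round for none and too close to call for 8; this pair is one of those counted.

For a further pair of this class, the gap in the conductor-like model of toluene is estimated as the gap in the gas phase, plus or minus 0.6 kcal/mol in eight cases of ten; the barriers themselves move no further in this class: 0.3 kcal/mol in the median against 0.3 kcal/mol; these numbers are on the change of medium alone, not on how true the continuum model is.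

For this pair the gap's move is 0.5 kcal/mol: within the 0.6 kcal/mol that covers eight cases of ten; the pair's order holds: the bromo member has the lower barrier in the gas phase and in the conductor-like model of toluene.

How often such an estimate holds was counted on some computed cases of the class; for further cases it may hold less often.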